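Let us put `C/[N:9]=[N:5]/C[C:1](=O)[OH:2]` on the board and simply read it. There is an azo unit: N9 carries a methyl group and is doubly bonded to N5. N5 is attached to a methylene carbon, and that methylene carbon carries the carboxylic acid group, whose carbonyl carbon is C1 and whose hydroxyl oxygen is O2. Beside it we draw the product, `C[N:9]([OH:2])[N:5]1C[C:1]1=O`. Here N5 sits in a ring of three atoms with the methylene carbon and C1, the carbonyl oxygen is still on C1, and N9 stands outside the ring with its methyl group and now the hydroxyl group.

So we can list what must happen. C1-N5 forms, and this closes the small ring. O2-N9 forms. C1-O2 breaks. The double bond N5-N9 drops to a single bond. The four reacting atoms O2, C1, N5 and N9 make a ring of four atoms at the transition state.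

What would one expect from the drawings alone? The forecaster reasoned that the product lies high above the reactant. It reasoned that the four-atom arrangement forces poor overlap, and that no neighbouring group would help. The forecaster expected a very large barrier on those grounds. The forecaster pictured N5 approaching C1 at the outset, and it thought that C1-O2 would then lengthen and that only afterwards would O2 bind to N9. The forecaster concluded that the transition state should look like the product and lie late. It also held that the single saddle would be crossed in two recognizable stages, ring closure and then migration of the oxygen.

Now we walk the path, and we need our conventions. For the energies, the level is B3LYP-D3(BJ)/def2-SVP in the gas phase and the energies are given in electronic energy, unless something else is named; a barrier is counted from the minimum at the reactant end of the path. For the bonds, by bond order is meant the Wiberg bond order in the IAO basis, by charge the IAO charge.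

Where is the top, and where do the three bonds of the four-membered ring stand there? The calculation gives this summit: at 55% of the stretch of the path in which the bonds change the electronic energy at B3LYP-D3(BJ)/def2-SVP in the gas phase is 99.6 kcal/mol above the minimum at the reactant end of the path, with C1-N5 at 1.70 Å (bond order 0.54), O2-N9 at 1.76 Å (0.59), C1-O2 at 1.95 Å (0.36). As the height of the climb the calculation gives a barrier of 99.6 kcal/mol in electronic energy above the minimum at the reactant end of the path at B3LYP-D3(BJ)/def2-SVP in the gas phase. On the same geometry the second method gives a barrier of 100.2 kcal/mol in electronic energy above the minimum at the reactant end of the path at ωB97M-V/def2-TZVP//B3LYP-D3(BJ)/def2-SVP in the gas phase. On the height, then: the blind forecast of 62.0 kcal/mol for the barrier in electronic energy above the minimum at the reactant end of the path at B3LYP-D3(BJ)/def2-SVP in the gas phase came out 37.6 kcal/mol too low.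

On the position of the saddle: the blind forecast that the transition state would be late does not hold: judged by how far the bond changes have come, the transition state is central.

Next we look at the far end of the stretch, where the small ring and the new bond from N9 to oxygen can be inspected. According to the calculation, at 98% of the stretch of the path in which the bonds change the electronic energy at B3LYP-D3(BJ)/def2-SVP in the gas phase is 79.8 kcal/mol above the minimum at the reactant end of the path, with C1-N5 at 1.44 Å (bond order 0.95), O2-N9 at 1.46 Å (0.94), C1-O2 at 2.30 Å (0.04).

What remains is how the changes are spread along the way. On the number of stages: the blind forecast that the path would run in two stages does not hold: along the path the bonds change in one stage. On the sequence of the two bonds at oxygen: the forecast that C1-O2 would change before O2-N9 along the path stays open: the calculation does not settle it.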